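`C[S@:9](=[O:4])[CH2:8][CH2:1]c1cccc(Cl)c1`

S9 is a sulfoxide sulfur: it bears a methyl group, oxygen O4 and the methylene carbon C8, and C8 is joined to C1, a benzylic methylene that holds H1 and a benzene ring with chlorine meta to C1. The reaction as drawn is `C[S@:9](=[O:4])[CH2:8][CH2:1]c1cccc(Cl)c1>>C[S:9][OH:4].Clc1cccc([CH:1]=[CH2:8])c1`. As drawn, from left to right, this step is a sulfoxide syn elimination. The left side is one molecule, a sulfoxide drawn with a defined configuration at S9. H1 and O4 start on different atoms, with C1, C8 and S9 as the chain between them. The right side is two molecules. One is methanesulfenic acid, which holds S9, O4 and H1. The other is meta-chlorostyrene, whose vinyl group is built from C1 and C8. The H1-O4 bond is new on the product side. The C1-H1 bond is gone, and so is the C8-S9 bond, the one link between the two halves of the starting molecule. C1-C8 rises to a double bond. The sulfur-oxygen link, drawn double in the sulfoxide, is drawn single in the acid. S9 carries no stereo mark on the right. Everything here is at B3LYP-D3(BJ)/def2-SVP in the gas phase, the geometries and harmonic frequencies too; the two reaction energies told here are taken between the separate, relaxed molecules of the two sides, as the product side's energy less the reactant side's; in this class one molecule becomes two. This step's reaction energy: 11.0 kcal/mol in electronic energy, 8.1 kcal/mol with zero-point energy; the correction is -2.9 kcal/mol. Every vibration keeps some energy even at absolute zero, its zero-point energy; where one molecule splits, some of its vibrations turn into translation and rotation of the two parts, which takes from the product side's zero-point energy. Over all 8,144 computed steps in which one molecule becomes two, whatever their class, none larger than 24 non-hydrogen atoms, the corrections centre on a median of -3.8 kcal/mol, with four in five between -5.0 kcal/mol and -2.4 kcal/mol; where no class is known, take 3.8 kcal/mol off the electronic reaction energy and keep a margin of 1.4 kcal/mol. Among 93 counted steps of this class the median correction is -2.9 kcal/mol; -3.2 kcal/mol to -2.5 kcal/mol holds four in five; this step's own correction lies inside that range. For a further step of the class: take 2.9 kcal/mol off its electronic reaction energy to obtain the one with zero-point energy; margin 0.4 kcal/mol, that range's farthest reach from its median; both margins are on the correction between the two kinds of energy, neither on the level's own error. For this step the coarser estimate is 7.2 kcal/mol, the computed value 8.1 kcal/mol: 0.9 kcal/mol away, inside the coarser rule's margin of 1.4 kcal/mol. The class's rule on this step: 11.0 kcal/mol less 2.9 kcal/mol gives 8.1 kcal/mol, which is the computed value to the tenth; on this step the class's rule is the closer of the two.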